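A methoxy group on one ring carbon and a methylthio group on one alkyne carbon are what stand out in `CO[c:1]1[cH:2][cH:3]c(=O)o[cH:6]1.CS[C:4]#[C:7]C>>CO[C:1]1=[CH:2][C@H:3]2C(=O)O[C@@H:6]1[C:4](SC)=[C:7]2C`. As drawn, from left to right, this step is a Diels-Alder reaction of a 2-pyrone with an alkyne.

Take the pyrone first. Its ring has six members: C1, C2, C3, the carbonyl carbon, the ring oxygen and C6. C1 carries the methoxy group, and C2, C3 and C6 carry one hydrogen each. C3 is bonded to the carbonyl carbon, C6 to the ring oxygen, and C1 stands next to C6. The methoxy group therefore lies on the neighbour of C6, while the carbonyl group lies on C3 itself.

The alkyne is a small molecule with a substituent at each end and no hydrogen on either alkyne carbon. C4 carries the methylthio group, its sulfur bonded directly to C4, and C7 carries a methyl group.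

Two bonds form: C3-C7 and C6-C4. The methyl-bearing alkyne carbon joins the ring carbon beside the carbonyl group, and the sulfur-bearing alkyne carbon joins the ring carbon beside the ring oxygen. Draw the pyrone with alternating bonds, and C3-C2 and C1-C6 are its two carbon-carbon double bonds. C3-C2 drops to a single bond, and C1-C6 drops to a single bond. C2-C1, single in that drawing, rises to a double bond. The triple bond C7-C4 becomes a double bond.

New in the product is a six-membered ring of carbons, C3, C2, C1, C6, C4 and C7, bridged across C3 and C6 by the ester link, which stays in the molecule. C3 and C6 are bridgeheads, each with its hydrogen, and the methylthio group on C4 and the methyl group on C7 now stand on a ring double bond.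

Both barriers count from the separated molecules, at B3LYP-D3(BJ)/def2-SVP, with geometries and harmonic frequencies of that level, as ideal gases at 298.15 K and 1 atm each; in this class two molecules meet at the saddle point. Added here are the changes in zero-point energy and thermal enthalpy and the entropy term, which is minus the temperature times the change in entropy. This reaction's barrier: 15.7 kcal/mol in electronic energy, 31.1 kcal/mol in free energy; the correction is +15.4 kcal/mol. By itself the entropy term is +15.0 kcal/mol: two molecules that moved freely are one unit at the saddle point, and that motion is now vibration. 157 reactions counted for the class: a median correction of +13.5 kcal/mol, four in five between +12.4 kcal/mol and +14.8 kcal/mol; here it lies over that range. A margin of 1.3 kcal/mol around the electronic barrier plus 13.5 kcal/mol took in at least four in five of these reactions: keep it for a further reaction. For this reaction the sum is 29.2 kcal/mol, the computed barrier 31.1 kcal/mol: a gap of 1.9 kcal/mol, outside the margin.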